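Which groups sit on or next to the reacting atoms in `Cl[C:4]1=[C:2](c2ccncc2)[CH2:3][C:8](=[O:5])[CH2:6]1>>[O+:5]#[C-:8].Cl[C:4](=[CH2:6])[C:2](c1ccncc1)=[CH2:3]`? On C4 sits a chlorine atom, and on C2 a pyridine ring, attached through the carbon opposite its nitrogen. C3 and C6 are methylene groups, each carrying two hydrogens and no other substituent. The carbonyl carbon C8 is bonded to O5 and to these two methylene carbons.

As drawn, from left to right, this step is a cheletropic loss of carbon monoxide from a cyclic ketone to a diene.

What is the starting molecule? The ketone `[O:5]=[C:8]1[CH2:6][C:4](Cl)=[C:2](c2ccncc2)[CH2:3]1` has a ring of five carbons, which run C8, C3, C2, C4, C6 and back to C8. That ring holds one carbon-carbon double bond, C4-C2, between the carbon bearing chlorine and the carbon bearing the pyridine ring. Each methylene group links the carbonyl carbon to one end of this double bond: C3 to C2, and C6 to C4.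

What comes out of it? Two molecules: carbon monoxide, `[C-:8]#[O+:5]`, made of C8 and O5 and drawn with a formal negative charge on C8 and a formal positive charge on O5; and the diene `[CH2:6]=[C:4](Cl)[C:2](=[CH2:3])c1ccncc1`. The diene is an open chain of four carbons, C6, C4, C2 and C3. Its two ends are methylene groups, and its two inner carbons carry the chlorine atom and the pyridine ring, each on the same atom as in the ketone.

Which bonds change on the way? Two bonds break, C6-C8 and C3-C8, and these are the two bonds that hold C8 in the ring. No bond forms between atoms that were apart in the ketone. The remaining changes are changes of order. C6-C4 rises to a double bond, and C2-C3 rises to a double bond, while C4-C2 drops to a single bond. C8-O5 rises to a triple bond in the same step.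

Are the two breaking bonds alike as drawn? They are not. C6-C8 ends at the methylene group beside the carbon bearing chlorine, and C3-C8 ends at the methylene group beside the carbon bearing the pyridine ring.

At B3LYP-D3(BJ)/def2-SVP in the gas phase: electronic energies, counted from the minimum at the reactant end of the path; a bond's progress is the share made of its change in Wiberg bond order between the path's two ends. 56.2 kcal/mol up to the saddle point, +30.5 kcal/mol from end to end of the path. At the saddle point C6-C8 measures 2.16 Å (bond order 0.38) and C3-C8 measures 2.09 Å (bond order 0.43).

At the saddle point the two breaking bonds have come 58% of their way on the mean; its class, 333 steps computed alike, has a median of 58%, with eight of ten from 56% to 60%: this step lies inside that span. Halved at the median of their reaction energies, +28.4 kcal/mol, these steps show a median of 57% at the saddle points of the less uphill half and of 58% in the other half: in this class the two halves do not part clearly; this step is of the more uphill half. Three classes, computed alike and ordered by their median reaction energies, each with that median and, behind it, the median of how far the bonds have come at its saddle points: a 1,3-dipolar cycloaddition of a nitrile oxide to an alkene, 1,461 steps: -34.6 kcal/mol, 26%; a [3,3]-sigmatropic rearrangement of an allylic cyanate or thiocyanate to an isocyanate or isothiocyanate, 162 steps: -29.8 kcal/mol, 38%; this step's class, 333 steps: +28.4 kcal/mol, 58%. This step's reaction energy is better taken from ωB97M-V/def2-TZVP, which on the same geometries gives +24.6 kcal/mol. At ωB97M-V/def2-TZVP the median reaction energy for this step's class would be about +24 kcal/mol in place of +28.4 kcal/mol. At ωB97M-V/def2-TZVP the median reaction energy for the 1,3-dipolar cycloaddition of a nitrile oxide to an alkene would be about -45 kcal/mol in place of -34.6 kcal/mol.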